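`CCC[C:8]1=[C:5](Cl)[CH2:4][N:2]=[N:7][CH2:1]1>>CCC[C:8]([C:5](Cl)=[CH2:4])=[CH2:1].[N:2]#[N:7]`

`C[Si](C)(C)[C:8]1=[C:5](Cl)[CH2:4][N:2]=[N:7][CH2:1]1>>C[Si](C)(C)[C:8]([C:5](Cl)=[CH2:4])=[CH2:1].[N:2]#[N:7]`

Taken from left to right as drawn, each of the two reactions is a retro-Diels-Alder loss of dinitrogen from a 3,6-dihydropyridazine to a diene.

One thing separates the two structures: the group on C8, which is propyl in the propyl member and trimethylsilyl in the trimethylsilyl member. On the left-hand side of each reaction stands one molecule, a six-membered ring of four carbons and two nitrogens, running C1, N7, N2, C4, C5, C8 and back to C1, with a chlorine on C5. On the right-hand side stand two molecules: dinitrogen, made up of N2 and N7, and an open-chain diene whose four-carbon backbone runs C1, C8, C5, C4. The same bonds change in both members. C4-N2 and C1-N7 break, and the ring is gone. C4-C5 rises to a double bond, and so does C8-C1. C5-C8 drops to a single bond. N7-N2, a double bond on the left-hand side, is a triple bond on the right-hand side. The changed group sits directly on C8, an atom whose bonds change, on both sides of each reaction. In the ring, C8 is the carbon next to C1; in the diene, C8 is an inner carbon of the backbone. The propyl member joins the group to C8 through carbon, the trimethylsilyl member through silicon.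

In the solvent model no structure is relaxed again: reactants and products stand as optimised in the gas phase; either member's reaction energy is a difference between the separate, relaxed molecules of the two sides: right-hand side less left-hand side; the four reaction energies are electronic energies, computed at B3LYP-D3(BJ)/def2-SVP; reaction energies are ranked with their signs, the more negative being the lower, and not ranked at 1.0 kcal/mol or less apart.

In the gas phase, -28.8 kcal/mol is computed as the reaction energy of the propyl member, -27.6 kcal/mol as that of the trimethylsilyl member; the propyl member's reaction energy is the lower of the two, by 1.2 kcal/mol.

In a conductor-like polarizable continuum model of acetonitrile the reaction energy of the propyl member is -25.3 kcal/mol and that of the trimethylsilyl member -24.1 kcal/mol; the propyl member's reaction energy is the lower of the two, by 1.2 kcal/mol.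

The trimethylsilyl member's reaction energy less the propyl member's equals the energy of an exchange on paper, in which the trimethylsilyl member's reaction runs forwards and the propyl member's backwards.

As the medium changes, the propyl member's reaction energy shifts by +3.5 kcal/mol, the trimethylsilyl member's by +3.5 kcal/mol; the difference is +1.2 kcal/mol both times: unchanged to the tenth.

From 253 reactions of this class 315 pairs were formed and counted: this change of medium shifts a reaction energy by 3.2 kcal/mol and the difference within a pair by 0.4 kcal/mol, median sizes; in eight pairs out of ten the difference changes by at most 0.8 kcal/mol; for the 240 pairs that can be ranked in the gas phase, the ranking in the conductor-like model of acetonitrile is the same in 221, reversed in 1 and too close to call in 18; this pair is one of the pairs counted for the class.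

If a pair is a new one of this class, take the difference as it stands in the gas phase and use that value in the conductor-like model of acetonitrile: eight pairs out of ten stay within 0.8 kcal/mol; of the 240 ranked pairs the ranking survives in 221; a difference changes by 0.4 kcal/mol in the median, a reaction energy on its own shifts by 3.2 kcal/mol: at least twice as much; the accuracy of the continuum model is not what these counts test.

In this pair the difference is the same to the tenth at both settings, within the rule's 0.8 kcal/mol; and the propyl member keeps the lower reaction energy from the gas phase to the conductor-like model of acetonitrile.

How often such an estimate holds was counted on some computed cases of the class; for further cases it may hold less often.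

With the geometries unchanged, a better level, ωB97M-V/def2-TZVP, gives gas-phase reaction energies of -34.6 kcal/mol for the propyl member and -33.8 kcal/mol for the trimethylsilyl member.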